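At the reactant end of the path the two partners carry all their bonds as drawn on the left of the arrow: `[BH3-:3][NH3+:4].COC[C:1](C(C)C)=[O:9]>>[BH2:3][NH2:4].COC[C@@H:1](C(C)C)[OH:9]`. As drawn, from left to right, this step is a transfer of two hydrogens from an amine borane to a carbonyl group. On the left, B3 bears a formal negative charge and N4 a formal positive charge; B3 is bonded to N4, and each of the two holds three hydrogens, among them H3 on B3 and H4 on N4. In the other partner, C1 carries a methoxymethyl group and an isopropyl group and is double bonded to O9. On the right, B3 and N4 hold two hydrogens each and no formal charge, while C1 has become a stereocentre bearing the former H3, and O9 bears the former H4. Two bonds form, H4-O9 and H3-C1, and two break, H4-N4 and B3-H3; C1-O9 drops to a single bond. The drawing settles which bonds are involved. It leaves open how high the barrier stands, where the transition state lies and how the changes run along the path.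

Two conventions apply in what comes next. Bond orders are Wiberg bond orders in the IAO basis. Barriers are counted from the complex of the two partners; unless something else is named they are given in electronic energy, in the gas phase, at B3LYP-D3(BJ)/def2-SVP.

The atoms to follow along the path are H4, which N4 gives up to O9, and H3, which B3 gives up to C1. For H4 and H3, at 2% of the stretch of the path in which the bonds change the electronic energy at B3LYP-D3(BJ)/def2-SVP in the gas phase is 7.2 kcal/mol above the complex of the two partners, with H4-O9 at 1.65 Å (bond order 0.11), H3-C1 at 1.99 Å (0.07), H4-N4 at 1.04 Å (0.79), B3-H3 at 1.22 Å (0.89).

Where on the path does the transition state lie? The transition state lies at 36% of the stretch of the path in which the bonds change. For H4 and H3 again, at 36% of the stretch of the path in which the bonds change the electronic energy at B3LYP-D3(BJ)/def2-SVP in the gas phase is 13.1 kcal/mol above the complex of the two partners, with H4-O9 at 1.34 Å (bond order 0.31), H3-C1 at 1.40 Å (0.40), H4-N4 at 1.16 Å (0.58), B3-H3 at 1.36 Å (0.53). The calculation gives a 13.1 kcal/mol barrier in electronic energy above the complex of the two partners at B3LYP-D3(BJ)/def2-SVP in the gas phase for this climb. Beside it stands a 15.3 kcal/mol barrier in electronic energy above the complex of the two partners at ωB97M-V/def2-TZVP//B3LYP-D3(BJ)/def2-SVP in the gas phase.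

H4 is the atom shared by H4-O9 and H4-N4. Do these two bonds change together, or one after the other? Along the path H4-O9 and H4-N4 change together. How do the two stand at the transition state? H4-O9 and H4-N4 are about equally far along at the transition state. H3 is the atom shared by B3-H3 and H3-C1. And how do those two stand at the same point? At the transition state, B3-H3 and H3-C1 are about equally far along. Of the two bonds that break, which has come further at the transition state? B3-H3 is further along than H4-N4 at the transition state. How far along are the four changing bonds there? The four forming and breaking bonds have made 37% of their change in bond order at the transition state, on average: by that measure (under 40% early, over 60% late) it is early; where it lies on the way, in per cent of the stretch, is another measure. Along the path the bonds change in one stage.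

The point at 36% of the stretch of the path in which the bonds change is not the path's end: its energy stands 24.1 kcal/mol above the minimum at the product end of the path. The step comes out with a -11.0 kcal/mol reaction energy in electronic energy between the minima at the two ends of the path at B3LYP-D3(BJ)/def2-SVP in the gas phase.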